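Which bonds are broken and made in `Fc1c(F)c(F)c([C@@H:5]2[CH:3]=[CH:6][CH2:1][N:8]=[N:7]2)c(F)c1F>>Fc1c(F)c(F)c(/[CH:5]=[CH:3]\[CH:6]=[CH2:1])c(F)c1F.[N:8]#[N:7]`, and what barrier does the calculation give for this step?

The step drawn here, read from left to right, is a retro-Diels-Alder loss of dinitrogen from a 3,6-dihydropyridazine to a diene.

Two bonds have to break, C5-N7 and C1-N8, and these two are the only links between the nitrogen pair and the carbon chain. Nothing new joins two atoms that stand apart in the reactant: every other change is a change of order in a bond already present. C5-C3 rises to a double bond, and C6-C1 rises to a double bond. C3-C6 drops to a single bond. N8-N7 rises to a triple bond.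

The reactant has one six-membered ring that reads C5, C3, C6, C1, N8, N7 and back to C5. It holds a carbon-carbon double bond between C3 and C6 and a nitrogen-nitrogen double bond between N7 and N8, and the two saturated ring carbons, C5 and C1, separate them on either side. C3 and C6 each bear one hydrogen, and N7 and N8 bear nothing beyond the ring. C5 bears one hydrogen and a phenyl ring with fluorine on all five free positions; it is a stereocentre, drawn with one defined configuration. C1 is a methylene carbon with two hydrogens and no substituent, so the two bonds that break differ as drawn: the aryl ring stands at the C5 end alone.

The six-membered ring is gone in the products. What is new is an open-chain diene, with C5 as a doubly bonded carbon bearing the aryl ring and one hydrogen, and C1 as a terminal methylene; the aryl ring and C6 are drawn cis across C5-C3. Free dinitrogen is the second product.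

Barriers from the reactant at its lowest located minimum, in electronic energy, in the gas phase, on geometries optimised at B3LYP-D3(BJ)/def2-SVP.

-1.3 kcal/mol: by so much this step's barrier moves from B3LYP-D3(BJ)/def2-SVP, 9.6 kcal/mol, to B3LYP-D3(BJ)/def2-TZVP, 8.3 kcal/mol.

The 326 steps of its class computed alike show -1.7 kcal/mol in the median for that change, eight of ten between -2.0 kcal/mol and -1.2 kcal/mol: this step lies inside that span.

For a next step of this class computed alike: add the class's median to the barrier at B3LYP-D3(BJ)/def2-SVP and allow for 0.5 kcal/mol: so near the sum came to the barrier at B3LYP-D3(BJ)/def2-TZVP in eight of ten or more of these steps.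

On this step itself 9.6 kcal/mol with the median added gives 7.9 kcal/mol, 0.4 kcal/mol from the 8.3 kcal/mol at B3LYP-D3(BJ)/def2-TZVP: within that allowance.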